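`CC[C@@H:3](C)[C:1](=O)[N:2]=[N+:4]=[N-:8]>>CC[C@@H:3](C)[N:2]=[C:1]=O.[N:4]#[N:8]`

`COC[C@H:3](C)[C:1](=O)[N:2]=[N+:4]=[N-:8]>>COC[C@H:3](C)[N:2]=[C:1]=O.[N:4]#[N:8]`

Taken from left to right as drawn, each of the two reactions is a Curtius rearrangement.

One group separates these two reactions: where the ethyl member has an ethyl group, the methoxymethyl member has a methoxymethyl group. On the left-hand side of each stands a single molecule, an acyl azide: C3 is bonded to the carbonyl carbon C1, and C1 carries the three-nitrogen chain N2, N4, N8. On the right-hand side stand two molecules. One is an isocyanate, in which N2 stands between C3 and C1, and C1 is still bonded to its oxygen. The other is dinitrogen, made up of N4 and N8. The bond changes are the same for both members. C3-N2 is new on the right-hand side. C3-C1 and N2-N4 are gone. C1-N2 rises to a double bond, and N4-N8, drawn double on the left-hand side, is triple on the right-hand side. The changed group sits directly on C3, an atom whose bonds change, on both sides of each reaction. In the ethyl member, a methylene carbon of that group is the atom bonded to C3. The methoxymethyl member also has a methylene carbon there; an oxygen is bonded to that carbon, and a methyl group to the oxygen.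

Both reaction energies are defined alike: the difference between the separate, relaxed molecules of the two sides, with the left-hand side subtracted; what is compared throughout is the electronic reaction energy at B3LYP-D3(BJ)/def2-SVP; the four numbers rest on the structures optimised in the gas phase; a difference of 1.0 kcal/mol or less is too close to call; above that, the lower reaction energy is the more negative or less positive one.

For the reaction energy in the gas phase the calculation returns -45.1 kcal/mol for the ethyl member and -46.1 kcal/mol for the methoxymethyl member; neither is named as the lower, since 1.0 kcal/mol is too close to call.

The ethyl member has a reaction energy of -44.8 kcal/mol in a conductor-like polarizable continuum model of acetonitrile, the methoxymethyl member one of -46.1 kcal/mol; the two differ by 1.3 kcal/mol, with the methoxymethyl member the lower.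

The difference, the methoxymethyl member's reaction energy less the ethyl member's, is what a formal exchange would cost or give: the methoxymethyl member's reaction forwards together with the ethyl member's backwards.

As the medium changes, the ethyl member's reaction energy shifts by +0.3 kcal/mol, the methoxymethyl member's by 0.0 kcal/mol; the difference reads -1.0 kcal/mol in the gas phase and -1.3 kcal/mol in the conductor-like model of acetonitrile and so changes by 0.3 kcal/mol.

From 203 reactions of this class 297 pairs were formed and counted: by size, reaction energies shift by 0.6 kcal/mol in the median and differences change by 0.4 kcal/mol; eight in ten differences change by no more than 0.9 kcal/mol; for the 148 pairs that can be ranked in the gas phase, the ranking in the conductor-like model of acetonitrile is the same in 124, reversed in none and too close to call in 24; this pair is one of the pairs counted for the class.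

For one more pair from the class, the difference in the conductor-like model of acetonitrile can be put equal to the one in the gas phase, a rule that is off by 0.9 kcal/mol or less eight times out of ten; in 124 of the 148 ranked pairs the lower member stays the same; one reaction energy alone shifts by 0.6 kcal/mol in the median, more than the 0.4 kcal/mol of a difference but short of double; the counts compare one setting with the other and give no verdict on the continuum model.

This pair: a change of 0.3 kcal/mol in the difference, within the 0.9 kcal/mol that covers eight pairs in ten; the call is too close in the gas phase; in the conductor-like model of acetonitrile the lower reaction energy belongs to the methoxymethyl member.

How often such an estimate holds was counted on some computed cases of the class; for further cases it may hold less often.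

The gas-phase reaction energies are better taken from ωB97M-V/def2-TZVP, which on the same geometries gives -53.9 kcal/mol for the ethyl member and -55.1 kcal/mol for the methoxymethyl member.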